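Given the step `CO[B:5](OC)[CH2:1][C:8](c1cccc(F)c1)=[O:4]>>CO[B:5](OC)[O:4][C:8](c1cccc(F)c1)=[CH2:1]`, which bonds change between the labelled atoms, how high is its barrier, and what margin belongs on the barrier of a further step of its class? The bond B5-O4 has to form and the bond B5-C1 has to break. As drawn, from left to right, this step is a 1,3-shift of boron from carbon to oxygen in an alpha-boryl ketone. One molecule stands on each side of the arrow, and the two are isomers. The reactant is `CO[B:5](OC)[CH2:1][C:8](c1cccc(F)c1)=[O:4]`. In it, B5 is a three-coordinate boron atom that bears two methoxy groups, each bonded through its oxygen, and C1. C1 is a methylene carbon with two hydrogens, and it links B5 to C8. C8 is the carbonyl carbon: it is double-bonded to O4 and bears a phenyl ring, which carries a fluorine meta to C8. The four reacting atoms form an open chain in the order B5, C1, C8, O4, and O4 has C8 as its sole neighbour. The product is `CO[B:5](OC)[O:4][C:8](c1cccc(F)c1)=[CH2:1]`. C1-C8 rises to a double bond and C8-O4 drops to a single bond. B5 now bears three oxygens, those of the two methoxy groups and O4, while C1 has become a terminal methylene carbon and O4 links C8 to B5. The two barriers are taken from the reactant at its lowest located minimum; one level serves throughout, B3LYP-D3(BJ)/def2-SVP in the gas phase, for geometries and harmonic frequencies too; in this class one molecule passes through the saddle point. At absolute zero the vibrations still hold energy, the zero-point energy; its change up to the saddle point corrects the electronic barrier. -2.0 kcal/mol: that is the correction of this step, whose barrier is 27.9 kcal/mol in electronic energy and 25.9 kcal/mol with zero-point energy. The class is counted over 88 steps: their median correction is -1.4 kcal/mol, and four in five of them fall between -2.0 kcal/mol and -0.1 kcal/mol; the step told here lies at the lower end of that range. An estimate for a further step of the class: its electronic barrier with 1.4 kcal/mol taken off, give or take 1.3 kcal/mol; at least four counted steps in five bear that out. 27.9 kcal/mol less 1.4 kcal/mol leaves 26.5 kcal/mol; computed: 25.9 kcal/mol; the gap, 0.6 kcal/mol, lies inside the margin.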